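`C[C:4]#[N+:3][O-:2].C[C:5](C)=[N:1]CC#N>>C[C:4]1=[N:3][O:2][C:5](C)(C)[N:1]1CC#N`

`C=C[C:4]#[N+:3][O-:2].C[C:5](C)=[N:1]CC#N>>C=C[C:4]1=[N:3][O:2][C:5](C)(C)[N:1]1CC#N`

Read from left to right, both reactions drawn here are of one class: each is a 1,3-dipolar cycloaddition of a nitrile oxide to an imine.

In both the methyl member and the vinyl member the same imine takes part: C5 bears two methyl groups and is double-bonded to N1, and N1 bears a cyanomethyl group. The partner in each reaction is a nitrile oxide, a chain of three atoms with a triple bond C4-N3, a formal positive charge on N3 and a formal negative charge on O2. In both reactions two new bonds form: C4-N1 joins the nitrile oxide carbon to the imine nitrogen, and O2-C5 joins the oxygen to the imine carbon. N1-C5 drops to a single bond, and C4-N3 is drawn double in the product. No connection between atoms breaks. One group separates the two reactions, and it stands on C4: a methyl group in the methyl member, a vinyl group in the vinyl member. C4 is an atom that gains a bond, which places the group directly on a reacting atom. Each product is a neutral ring of five atoms, running O2, N3, C4, N1, C5 and back to O2, with the varied group still on C4.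

The kind of energy and the medium stay the same throughout: electronic energy, in the gas phase; gaps of 1.0 kcal/mol or less are left uncalled; the geometries come from B3LYP-D3(BJ)/def2-SVP for both levels; a barrier means, for both members, the height above the separated molecules. At B3LYP-D3(BJ)/def2-SVP, the methyl member has a barrier of 7.1 kcal/mol and the vinyl member one of 4.2 kcal/mol, a gap of 2.9 kcal/mol with the vinyl member as the lower. At B3LYP-D3(BJ)/def2-TZVP the barrier is 10.8 kcal/mol for the methyl member and 8.5 kcal/mol for the vinyl member; the gap is 2.3 kcal/mol, and the lower barrier is the vinyl member's. With the change of level the methyl member's barrier moves by +3.7 kcal/mol and the vinyl member's by +4.3 kcal/mol; the vinyl member's barrier less the methyl member's makes a gap of -2.9 kcal/mol before the change and of -2.3 kcal/mol after, a move of 0.6 kcal/mol. With 70 pairs of 61 reactions of this class counted, a single barrier moves by a median of 3.1 kcal/mol, the gap of a pair by a median of 0.6 kcal/mol, signs left aside; eight of ten gaps keep within 1.1 kcal/mol; of the 59 pairs whose gap is called at B3LYP-D3(BJ)/def2-SVP, the order is kept at B3LYP-D3(BJ)/def2-TZVP by 51, turned round by none and too close to call for 8; this pair is among those counted. If a further pair of this class is in question, the gap at B3LYP-D3(BJ)/def2-SVP carries over to B3LYP-D3(BJ)/def2-TZVP as it is, within 1.1 kcal/mol in eight cases of ten; a barrier by itself moves by 3.1 kcal/mol in the median, at least twice as far as a gap (0.6 kcal/mol); the 1.1 kcal/mol comes from the spread of the gaps' moves and holds nothing of the error of either level. For this pair the gap's move is 0.6 kcal/mol: within the 1.1 kcal/mol of eight in ten; and the order stands: the lower barrier is the vinyl member's at B3LYP-D3(BJ)/def2-SVP and at B3LYP-D3(BJ)/def2-TZVP.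

How often such an estimate holds was counted on some computed cases of the class; for further cases it may hold less often.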